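`C[c:6]1[n:7][cH:8][cH:10][n:5][n:1]1.CS[CH:3]=[CH2:9]`

One group is all that separates these two reactions: C6 carries a methyl group in the methyl member and a phenyl group in the phenyl member. The methyl member is drawn as `C[c:6]1[n:7][cH:8][cH:10][n:5][n:1]1.CS[CH:3]=[CH2:9]>>CS[C@@H:3]1[C@:6]2(C)[N:7]=[CH:8][C@@H:10]([N:5]=[N:1]2)[CH2:9]1`. The phenyl member starts from `c1ccc(-c2nccnn2)cc1`, with the partner `C=CSC` unchanged.

Reading the drawn product, two new bonds appear, C6-C3 and C10-C9. In the same step C3-C9 drops to a single bond and N1-N5 rises to a double bond. The varied group therefore stands directly on an atom that gains a bond, while C10 lies across the ring from it.

A sceptic has to settle several things here. Does the swap at C6 alter the barrier at all, and in which direction? Does its mark stay at the bond on its own atom, or does it reach the bond across the ring? Does it reach the end of the step?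

The barrier needs agreed terms: unless something else is named, an energy here is an electronic energy at ωB97M-V/def2-TZVP on geometries from B3LYP-D3(BJ)/def2-SVP in the gas phase, and a barrier is counted from the separated molecules. In the calculation, from the methyl member to the phenyl member the barrier in electronic energy above the separated molecules at ωB97M-V/def2-TZVP//B3LYP-D3(BJ)/def2-SVP in the gas phase goes down by 4.6 kcal/mol, from 23.7 kcal/mol to 19.1 kcal/mol.

That figure leaves the saddle point itself unexamined. Any talk of how far a bond has come also needs a yardstick: bond orders are Wiberg bond orders in the IAO basis, at B3LYP-D3(BJ)/def2-SVP.

The bond at the changed atom is the one to test now. How long is C6-C3 in each optimised structure? C6-C3 at the transition state of the methyl member, 2.36 Å, is shorter than that bond at the transition state of the phenyl member, 2.50 Å. And what does its bond order say? The share of its change in bond order that C6-C3 has made at the transition state of the phenyl member, 24%, is smaller than that at the transition state of the methyl member, 31%.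

Now the bond across the ring, at an atom where nothing was altered. What do the two structures show for C10-C9? C10-C9 at the transition state of the phenyl member, 1.91 Å, is shorter than that bond at the transition state of the methyl member, 1.96 Å. And in terms of bond order? The share of its change in bond order that C10-C9 has made at the transition state of the methyl member, 53%, and that at the transition state of the phenyl member, 57%, are about the same.

Each member must also be checked on its own. Which of its two new bonds has come further? At the transition state of the methyl member, C10-C9 is further along than C6-C3, and at the transition state of the phenyl member, C6-C3 is less advanced than C10-C9. Where along the path does the saddle point stand? The transition state is central in both members.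

One question about the end of the step remains open. Comparing both sides of each reaction, the calculation finds that the reaction energy in electronic energy between the separate, relaxed molecules of the two sides at ωB97M-V/def2-TZVP//B3LYP-D3(BJ)/def2-SVP in the gas phase for the methyl member, -15.5 kcal/mol, and that for the phenyl member, -16.1 kcal/mol, are about the same.

Does the C6-C3 distance at the transition state go along with the barrier in this pair?

In this pair the lower barrier in electronic energy above the separated molecules at ωB97M-V/def2-TZVP//B3LYP-D3(BJ)/def2-SVP in the gas phase goes with the longer C6-C3 distance at the transition state.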